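The forecaster could see the structures, the bonds that change, the level, the medium and what was asked; it could see no number of the calculation. The step as drawn is `c1ccc([CH:2]=[N+:4]=[N-:5])cc1.c1cc([C:8]#[CH:3])co1>>c1ccc([C@@H:2]2[N:4]=[N:5][CH:3]=[C:8]2c2ccoc2)cc1`. The step drawn here, read from left to right, is a 1,3-dipolar cycloaddition of a diazo compound to an alkyne. Partner A is `[N-:5]=[N+:4]=[CH:2]c1ccccc1`, which bears C2, N4 and N5, and partner B is `[CH:3]#[C:8]c1ccoc1`, which bears C3 and C8. C2 is the diazo carbon: it carries the phenyl ring and is bonded to N4, and N5 is the terminal nitrogen. C3 is the alkyne carbon that carries hydrogen, and C8 is the alkyne carbon that carries the furyl ring. Two bonds form, C2-C8 and N5-C3, and a five-membered ring closes. In the product, the ring holds a nitrogen-nitrogen double bond and a carbon-carbon double bond, and C2 carries its hydrogen and the phenyl ring beside C8 with its furyl ring.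

The forecaster thought that the phenyl group on C2 would make the dipole less reactive. It reasoned that the alkyne would be less reactive than an activated alkene. The forecaster concluded that these features and the conjugation of both partners should push the barrier up. The forecaster reasoned that the phenyl group on C2 would come right next to the furyl group on C8. It expected this contact to keep C2-C8 relatively long at the transition state. The open N5-C3 contact was thought to be able to close further. The forecaster expected the two forming bonds to be fairly similar in length, with C2-C8 a little longer than N5-C3. The forecaster concluded that the transition state would be central because both new bonds would still be long at the midpoint of the path.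

The saddle point of the step has a single imaginary frequency of 464i cm-1. That mode stretches both new contacts: C2-C8 makes up 54% of the stretching of the two forming bonds in the imaginary mode, and N5-C3 makes up 46% of the stretching of the two forming bonds in the imaginary mode. Along the path the bonds change in one stage, and along the path N5-C3 and C2-C8 change together. On the carbon-carbon side, the optimised structure has C2-C8 measuring 2.31 Å at the transition state; the forecast of 2.35 Å for C2-C8 turned out 0.04 Å too long, which counts as a hit. The nitrogen-carbon contact comes out with N5-C3 measuring 2.15 Å. The forecast of 2.30 Å for N5-C3 turned out 0.15 Å too long, which counts as a hit. The finished ring has C2-C8 measuring 1.51 Å at the product end of the path and N5-C3 measuring 1.42 Å.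

The next measure is bond order, and the bond orders are of Wiberg's kind, in the IAO basis, at B3LYP-D3(BJ)/def2-SVP. The new contacts carry a bond order of 0.27 for C2-C8 at the transition state and a bond order of 0.33 for N5-C3. The bonds inside the partners show a bond order of 1.26 for C2-N4, a bond order of 2.48 for C8-C3 and a bond order of 2.25 for N5-N4. C2-C8 has covered 27% of the way to its product bond order, and N5-C3 has covered 29% of the way to its product bond order. The two forming bonds have made 28% of their change in bond order on average. N5-C3 and C2-C8 are about equally far along at the transition state. The blind forecast that the transition state would be central does not hold: this is an early transition state.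

Next comes the height of the climb. Here the level is ωB97M-V/def2-TZVP//B3LYP-D3(BJ)/def2-SVP in the gas phase, energies are told in free energy (harmonic, 1 M) and a barrier is measured from the complex of the two partners, save where something else is named. Reaching the saddle point asks a price of each partner, and the electronic distortion energy of partner A at B3LYP-D3(BJ)/def2-SVP in the gas phase, 19.6 kcal/mol, is larger than that of partner B, 10.3 kcal/mol. Among the frontier orbitals, the gap from the HOMO of partner A to the LUMO of partner B at B3LYP-D3(BJ)/def2-SVP, 5.1 eV, is larger than the gap from the HOMO of partner B to the LUMO of partner A at B3LYP-D3(BJ)/def2-SVP, 4.7 eV. Over the whole path the calculation gives a reaction energy of -41.8 kcal/mol between the minima at the two ends of the path, in free energy (harmonic, 1 M) at ωB97M-V/def2-TZVP//B3LYP-D3(BJ)/def2-SVP in the gas phase. For the climb itself, one set of structures, the saddle point and the minima on both sides as optimised at B3LYP-D3(BJ)/def2-SVP, gives a barrier in free energy (harmonic, 1 M) above the complex of the two partners in the gas phase of 22.0 kcal/mol at B3LYP-D3(BJ)/def2-SVP, 20.2 kcal/mol at B3LYP-D3(BJ)/6-31G(d), 20.8 kcal/mol at PBE0-D3(BJ)/def2-SVP, 21.2 kcal/mol at PBE0-D3(BJ)/def2-TZVP and 24.3 kcal/mol at ωB97M-V/def2-TZVP. The blind forecast of 23.0 kcal/mol for the barrier in free energy (harmonic, 1 M) above the complex of the two partners at ωB97M-V/def2-TZVP//B3LYP-D3(BJ)/def2-SVP in the gas phase turned out 1.3 kcal/mol too low, which counts as a hit.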